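I start where the forecaster started. It saw the structures, the bonds that change, the level and the medium. It saw no number of the calculation. I put the same drawing in front of me: `CO[c:4]1o[cH:3][cH:2][cH:1]1.COC(OC)[CH:5]=[O:6]>>COC(OC)[C@H:5]1[C@@:4]2(OC)O[C@H:3]([CH:2]=[CH:1]2)[O:6]1`. As drawn, from left to right, this step is a hetero-Diels-Alder reaction of a diene with a heterodienophile. Partner A is `CO[c:4]1[cH:1][cH:2][cH:3]o1`, which bears C1, C2, C3 and C4, and partner B is `COC([CH:5]=[O:6])OC`, which bears C5 and O6.

I read the drawing atom by atom. Partner A has a ring of five atoms, four carbons and one oxygen. C4 carries the methoxy group and sits next to the ring oxygen. C3 sits on the other side of that oxygen and carries a hydrogen. C5 is the aldehyde carbon and O6 is its oxygen. C5 also carries the dimethoxymethyl group. Two bonds form: C4-C5 and C3-O6. In the drawn product, C1-C2 rises to a double bond. C4-C1 and C2-C3 each drop to a single bond. C5-O6 drops to a single bond as well.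

Now I follow the forecaster. The forecaster reasoned that an uncatalysed addition onto a carbonyl group would be demanding. The forecaster judged that the ring would lose its stabilisation at a cost. The forecaster assumed that the gas phase would give no polar assistance. It guessed a value for the barrier from those costs. The forecaster reasoned that the methoxy group on C4 and the ring oxygen would enrich the diene in electrons. The forecaster pictured positive charge on C3 and negative charge on O6. It concluded that the carbon-carbon bond should be considerably more advanced than the carbon-oxygen bond. The forecaster expected strongly unequal lengths for the two forming bonds. It guessed a distance for each. It expected the transition state to sit roughly midway along the path.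

Now I turn to the calculation, one question at a time. Does anything stand between the two sides? The path runs in one stage. I go to the saddle point and take the carbon-carbon contact. The optimised structure has a C4-C5 distance of 1.93 Å at the transition state. The forecast of 2.00 Å for C4-C5 came out 0.07 Å too long, which counts as a hit. Then I take the carbon-oxygen contact. Here the calculation locates a C3-O6 distance of 1.96 Å. The forecast of 2.45 Å for C3-O6 came out 0.49 Å too long.

Distances alone leave me short of a yardstick, so I fix one: by bond order is meant the Wiberg bond order in the IAO basis, by charge the IAO charge, at B3LYP-D3(BJ)/def2-SVP. What do the forming bonds look like on that scale? The saddle point carries a C4-C5 bond order of 0.53 at the transition state and a C3-O6 bond order of 0.40. The ring bonds come next, with a C1-C2 bond order of 1.61, a C4-C1 bond order of 1.15 and a C2-C3 bond order of 1.24. The old carbonyl stands at a C5-O6 bond order of 1.34.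

How far have the forming bonds come? C4-C5 has covered 59% of the way to its product bond order. Likewise, C3-O6 has covered 44% of the way to its product bond order. On average the two forming bonds stand at 51% of their change in bond order. The two bonds come with a synchronicity of 0.85 at the transition state. The blind forecast that the transition state would be central holds: the transition state is central.

I look at the frontier orbitals next. The calculation has the HOMO of partner A at -5.6 eV at B3LYP-D3(BJ)/def2-SVP and the LUMO of partner B at -1.2 eV at B3LYP-D3(BJ)/def2-SVP. The gap from the HOMO of partner B to the LUMO of partner A at B3LYP-D3(BJ)/def2-SVP, 7.6 eV, is larger than the gap from the HOMO of partner A to the LUMO of partner B at B3LYP-D3(BJ)/def2-SVP, 4.4 eV. And the electrons at the saddle point? Partner A has given up 0.31 e of charge at the transition state, and partner B has taken up 0.31 e of charge at the transition state.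

Energies remain, and unless something else is named, barriers are counted from the separated molecules and given in electronic energy, in the gas phase, at ωB97M-V/def2-TZVP//B3LYP-D3(BJ)/def2-SVP. I split the climb by partner: the 30.8 kcal/mol of electronic energy to distort partner A, the 19.6 kcal/mol of electronic energy to distort partner B and the electronic interaction energy of -31.0 kcal/mol between them add up to the barrier of 19.4 kcal/mol in electronic energy above the separated molecules at B3LYP-D3(BJ)/def2-SVP in the gas phase. Over the whole step, the calculation arrives at a -3.3 kcal/mol reaction energy in electronic energy between the separate, relaxed molecules of the two sides at ωB97M-V/def2-TZVP//B3LYP-D3(BJ)/def2-SVP in the gas phase. One question is left: how high is the saddle point? The answer is a 21.9 kcal/mol barrier in electronic energy above the separated molecules at ωB97M-V/def2-TZVP//B3LYP-D3(BJ)/def2-SVP in the gas phase. The blind forecast of 27.0 kcal/mol for the barrier in electronic energy above the separated molecules at ωB97M-V/def2-TZVP//B3LYP-D3(BJ)/def2-SVP in the gas phase came out 5.1 kcal/mol too high.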